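`O=[C:3]1[O:8][CH2:6][C@@H:7]1c1ncco1>>O=[C:3]=[O:8].c1coc([CH:7]=[CH2:6])n1`

`O=[C:3]1[O:8][CH2:6][C@H:7]1C(F)(F)F>>O=[C:3]=[O:8].FC(F)(F)[CH:7]=[CH2:6]`

The two reactions drawn here belong to one class: read from left to right, each is a loss of carbon dioxide from a beta-lactone ([2+2] cycloreversion to an alkene).

One group is all that separates the two structures: the substituent on C7 is an oxazol-2-yl ring in the oxazol-2-yl member and a trifluoromethyl group in the trifluoromethyl member. Each reactant is a four-membered ring of three carbons and one oxygen, with a carbonyl group in the ring. In both members the ring runs C3, O8, C6, C7 and back to C3: C3 is the carbonyl carbon, O8 the ring oxygen, C6 a methylene carbon, and C7 a ring carbon with one hydrogen and the varied group. Two ring bonds break, C7-C3 and C6-O8. C7-C6 rises to a double bond, and O8-C3 rises to a double bond. The varied group stands directly on C7, an atom that loses a bond. It is attached through one carbon: in the oxazol-2-yl member the ring carbon between nitrogen and oxygen, in the trifluoromethyl member the carbon that carries three fluorines. The products are carbon dioxide, built from C3, O8 and the carbonyl oxygen, and an alkene with C7 and C6 as its double-bond carbons: a vinyl group on the oxazole ring for the oxazol-2-yl member, a vinyl group on the trifluoromethyl group for the trifluoromethyl member.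

The numbers compared are electronic energies at B3LYP-D3(BJ)/def2-SVP; two barriers that lie 1.0 kcal/mol or less apart count as too close to call; the two barriers have the same kind of zero: the reactant at its lowest located minimum; the energies in both media rest on the geometries optimised in the gas phase. In the gas phase the barrier is 36.9 kcal/mol for the oxazol-2-yl member and 39.9 kcal/mol for the trifluoromethyl member; the gap is 3.0 kcal/mol, and the lower barrier is the oxazol-2-yl member's. For the oxazol-2-yl member the barrier in a conductor-like polarizable continuum model of toluene is 37.0 kcal/mol, for the trifluoromethyl member it is 39.8 kcal/mol; the oxazol-2-yl member's is the lower by 2.8 kcal/mol. Between the gas phase and the conductor-like model of toluene the two barriers move by +0.1 kcal/mol (the oxazol-2-yl member) and -0.1 kcal/mol (the trifluoromethyl member); with its sign, as the trifluoromethyl member's barrier less the oxazol-2-yl member's, the gap reads +3.0 kcal/mol and then +2.8 kcal/mol: a move of 0.2 kcal/mol. Taking the counted pairs of the class together, 196 pairs of 106 reactions, the median size of a barrier's move is 2.2 kcal/mol, that of a gap's move 0.8 kcal/mol; 1.6 kcal/mol or less is the move of eight gaps in ten; taken over the 151 pairs whose gap is called in the gas phase: the same order in the conductor-like model of toluene in 145, the other order in none, too close to call in 6; the class's count takes in this pair too. For a further pair of this class, the gap in the conductor-like model of toluene is usually found within 1.6 kcal/mol of the gap in the gas phase; a barrier by itself moves by 2.2 kcal/mol in the median, at least twice as far as a gap (0.8 kcal/mol); the 1.6 kcal/mol comes from the spread of the gaps' moves and says nothing of the error of the continuum model. Here the gap moves by 0.2 kcal/mol, which is within the allowance of 1.6 kcal/mol; the order of the two holds, with the oxazol-2-yl member the lower in the gas phase as in the conductor-like model of toluene.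

How often such an estimate holds was counted on some computed cases of the class; for further cases it may hold less often.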